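`COc1ccc([N+:2]([CH-:5][C:8](C)=[CH2:3])=[CH2:1])cc1>>COc1ccc([N:2]2[CH:5]=[C:8](C)[CH2:3][CH2:1]2)cc1`

`COc1cccc([N+:2]([CH-:5][C:8](C)=[CH2:3])=[CH2:1])c1>>COc1cccc([N:2]2[CH:5]=[C:8](C)[CH2:3][CH2:1]2)c1`

Taken from left to right as drawn, each of the two reactions is a 1,5-electrocyclisation of a C-vinyl azomethine ylide.

The 4-methoxyphenyl member and the 3-methoxyphenyl member share one open chain on the left-hand side: a methylene carbon C1 double-bonded to the positively charged N2, then N2 bonded to C5, which carries the formal negative charge, then C8 with its methyl group, and a terminal methylene C3 double-bonded to C8. On the right-hand side each member has a neutral five-membered ring, made up of N2, C5, C8, C3 and C1. The right-hand side has one bond that the left-hand side lacks: C1-C3 forms and closes the ring. No single bond is gone. C5-C8 rises to a double bond, N2-C1 drops to a single bond and C8-C3 drops to a single bond, and both formal charges are gone. The one change from member to member is the place of the methoxy group on the phenyl ring carried by N2. In the 4-methoxyphenyl member it stands on the ring carbon opposite the one bonded to N2; in the 3-methoxyphenyl member it stands with one ring carbon between it and that carbon. In both members it sits further off from the atoms whose bonds change, and it keeps that place on both sides of the reaction.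

What is compared throughout is the electronic reaction energy in the gas phase; reaction energies are ranked with their signs, the more negative being the lower, and not ranked at 1.0 kcal/mol or less apart; either member's reaction energy is a difference between the reactant and the product, each at its lowest located minimum: right-hand side less left-hand side; the four numbers rest on the structures optimised at B3LYP-D3(BJ)/def2-SVP.

The 4-methoxyphenyl member's reaction energy at B3LYP/def2-SVP amounts to -43.3 kcal/mol, the 3-methoxyphenyl member's to -46.0 kcal/mol; the two differ by 2.7 kcal/mol, with the 3-methoxyphenyl member the lower.

Taken at B3LYP-D3(BJ)/def2-SVP, the reaction energy is -43.1 kcal/mol in the 4-methoxyphenyl member's case and -45.9 kcal/mol in the 3-methoxyphenyl member's; the two differ by 2.8 kcal/mol, with the 3-methoxyphenyl member the lower.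

The difference, the 3-methoxyphenyl member's reaction energy less the 4-methoxyphenyl member's, is what a formal exchange would cost or give: the 3-methoxyphenyl member's reaction forwards together with the 4-methoxyphenyl member's backwards.

From B3LYP/def2-SVP to B3LYP-D3(BJ)/def2-SVP, +0.2 kcal/mol is the shift of the 4-methoxyphenyl member's reaction energy and +0.1 kcal/mol that of the 3-methoxyphenyl member's; the difference was -2.7 kcal/mol and becomes -2.8 kcal/mol: a change of 0.1 kcal/mol.

In this class, where 154 pairs of 112 reactions are counted, the median shift of a reaction energy is 0.6 kcal/mol in size, the median change of a difference 0.2 kcal/mol; eight in ten differences change by 0.8 kcal/mol or less; a lower member is named at B3LYP/def2-SVP in 129 pairs; at B3LYP-D3(BJ)/def2-SVP that member stays lower in 126, gives way in none, and the call is too close in 3; this pair is one of the pairs counted for the class.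

In the case of one more pair from this class, the difference at B3LYP-D3(BJ)/def2-SVP can be put equal to the one at B3LYP/def2-SVP, a rule that is off by 0.8 kcal/mol or less eight times out of ten; of the 129 ranked pairs the ranking survives in 126; a difference changes by 0.2 kcal/mol in the median, a reaction energy on its own shifts by 0.6 kcal/mol: at least twice as much; agreement between the two settings is counted; the accuracy of either level is a separate matter.

For this pair the rule is off by 0.1 kcal/mol, a miss within the 0.8 kcal/mol that covers eight pairs in ten; at B3LYP/def2-SVP as at B3LYP-D3(BJ)/def2-SVP, the lower reaction energy belongs to the 3-methoxyphenyl member.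

How often such an estimate holds was counted on some computed cases of the class; for further cases it may hold less often.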